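`CC(C)[C@H:6]1[CH:1]=[N:3][CH2:5]1>>CC(C)/[CH:6]=[CH:1]/[N:3]=[CH2:5]`

`FC(F)(F)[C@H:6]1[CH:1]=[N:3][CH2:5]1>>FC(F)(F)/[CH:6]=[CH:1]/[N:3]=[CH2:5]`

The two reactions drawn here belong to one class: read from left to right, each is a four-electron ring opening of a 1-azetine.

The two structures differ in one group, the one on C6: an isopropyl group in the isopropyl member, a trifluoromethyl group in the trifluoromethyl member. Each reactant is a four-membered ring of C6, C1, N3 and C5, with a carbon-nitrogen double bond between C1 and N3 and a methylene carbon at C5. C6 is a stereocentre and bears one hydrogen beside the group. In both reactions the ring opens as C6-C5 breaks. C6-C1 rises to a double bond, N3-C5 rises to a double bond, and C1-N3 drops to a single bond. The changed group therefore sits directly on a reacting atom, one end of the bond that breaks. Each product is an open chain running from the methylene end C5 through N3 and C1 to C6, which carries the group.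

The energies in both media rest on the geometries optimised in the gas phase; every barrier below is an electronic energy at B3LYP-D3(BJ)/def2-SVP; gaps of 1.0 kcal/mol or less are left uncalled; either member's barrier starts from the reactant at its lowest located minimum. The isopropyl member's barrier stands at 33.2 kcal/mol and the trifluoromethyl member's at 34.3 kcal/mol in the gas phase; the isopropyl member's is the lower by 1.1 kcal/mol. The isopropyl member comes to a barrier of 33.4 kcal/mol in a conductor-like polarizable continuum model of acetonitrile, the trifluoromethyl member to one of 34.6 kcal/mol; between the two lies a gap of 1.2 kcal/mol, the isopropyl member being the lower. The barriers move by +0.2 kcal/mol for the isopropyl member and by +0.3 kcal/mol for the trifluoromethyl member between the gas phase and the conductor-like model of acetonitrile; with its sign, as the trifluoromethyl member's barrier less the isopropyl member's, the gap reads +1.1 kcal/mol and then +1.2 kcal/mol: a move of 0.1 kcal/mol. Across 399 counted pairs of 336 reactions in this class, the same change of medium moves a barrier by 0.4 kcal/mol in the median and a pair's gap by 0.4 kcal/mol, sizes without sign; eight of ten gaps move by 0.9 kcal/mol or less; the order that is called in the gas phase, in 266 pairs, stands in the conductor-like model of acetonitrile in 248, is turned round in none and is too close to call in 18; the count holds this pair too. As for a further pair of this class, the gap in the conductor-like model of acetonitrile is estimated as the gap in the gas phase, plus or minus 0.9 kcal/mol in eight cases of ten; a barrier by itself moves by 0.4 kcal/mol in the median, no further than a gap (0.4 kcal/mol); these numbers leave aside how near the continuum model comes to the truth. The gap of this pair moves by 0.1 kcal/mol, which lies within the 0.9 kcal/mol of eight in ten; and the order stands: the lower barrier is the isopropyl member's in the gas phase and in the conductor-like model of acetonitrile.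

How often such an estimate holds was counted on some computed cases of the class; for further cases it may hold less often.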